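`[H]/N=C/[O:4][CH2:1][C:6]#[CH:8]`

The ring in which the bonds change has four atoms at the saddle point, O4, C1, C6 and C8, in the step `[H]/N=C/[O:4][CH2:1][C:6]#[CH:8]>>[H]/N=C/[O:4][CH:8]=[C:6]=[CH2:1]`. A carbon-oxygen bond forms, a carbon-oxygen bond breaks, a carbon-carbon single bond becomes a double bond and a carbon-carbon triple bond becomes a double bond: this step and the other members of its class, steps that start from one molecule, taken from two public data sets and computed anew, share this pattern of bonds. Membership goes by the changing bonds and by which of them share an atom, not by what else the molecule bears; the largest member has 8 non-hydrogen atoms.

The reactant is one open-chain molecule. At one end stands a nitrogen that carries one hydrogen and is double-bonded to a carbon. That carbon carries one hydrogen of its own and is single-bonded to O4, the only oxygen in the molecule. O4 links this unit to C1, a methylene carbon with two hydrogens, and C1 is single-bonded to C6. C6 carries no hydrogen and is joined by a triple bond to C8, the alkyne end, which carries one hydrogen. In the drawing, O4 and C8 are separated by the two carbons C1 and C6. The O4-C1 bond breaks and a new O4-C8 bond forms. C6-C8 drops from a triple to a double bond, and C1-C6 rises to a double bond. The product is an allene: C1, C6 and C8 stand in a row, with two double bonds sharing C6. C6 carries just these two double bonds, C8 bears O4 and one hydrogen, and C1 is a methylene end.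

Measured from the minimum at the reactant end of the path, the two barriers share one level, B3LYP-D3(BJ)/def2-SVP in the gas phase, which also gave geometries and harmonic frequencies; in this class one molecule passes through the saddle point. The energy that vibrations keep at absolute zero, the zero-point energy, differs between starting point and saddle point: that difference is added to the electronic barrier. A correction of -2.9 kcal/mol leads from this step's barrier of 69.2 kcal/mol in electronic energy to 66.3 kcal/mol with zero-point energy. Four in five of 33 counted steps of the class show a correction from -2.1 kcal/mol to -1.5 kcal/mol, median -1.7 kcal/mol; this step's correction lies under that range. With 1.7 kcal/mol taken off, the electronic barrier met the barrier with zero-point energy within 0.4 kcal/mol in at least four of five counted steps; the same serves for a further step of the class. For this step the median correction gives 67.5 kcal/mol, the computed barrier 66.3 kcal/mol: a gap of 1.2 kcal/mol, outside the margin.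

How often such an estimate holds was counted on some computed cases of the class; for further cases it may hold less often.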